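Student: When dihydrogen adds to this carbon, how does the path run, and where on it does the energy peak?

Start with what the drawing shows. The first reactant is `NC(=O)[C-:6]=[N+:2]=[CH2:1]`. C6 carries the formal negative charge. On one side C6 is bonded to the carbonyl carbon of a primary amide group, and on the other side it is double-bonded to N2, which carries the formal positive charge. N2 in turn is double-bonded to C1, a terminal methylene end. The second reactant is `[H][H]`, two hydrogen atoms joined to each other and to nothing else. The product is `NC(=O)[CH2:6][N:2]=[CH2:1]`. There C6 holds both hydrogens, the formal charges are gone, and the amide group and the methylene end stand where they stood.

Now list the bonds. C6-Ha forms. C6-Hb forms. Ha-Hb breaks. C6-N2, drawn double in the reactant, drops to a single bond. Both hydrogens go to the same carbon, so the reacting atoms C6, Ha and Hb make a ring of three atoms at the transition state.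

That leaves several things open. Where along the path does the transition state lie? How high is it? Do the two hydrogens stand at the same distance from C6 on the way? How far have the three bonds come at the top?

Two conventions are needed for the walk along the path. On energies, unless something else is named, an energy here is an electronic energy at B3LYP-D3(BJ)/def2-SVP in the gas phase, and a barrier is counted from the complex of the two partners. On bonds, bond orders are Wiberg bond orders in the IAO basis.

Look at the reactant end of the stretch, and there at the two distances from C6 to the hydrogens and at the bond between the hydrogens. The calculation gives that at 3% of the stretch of the path in which the bonds change the electronic energy at B3LYP-D3(BJ)/def2-SVP in the gas phase is 11.3 kcal/mol above the complex of the two partners, with C6-Ha at 2.35 Å (bond order 0.03), C6-Hb at 1.92 Å (0.07), Ha-Hb at 0.78 Å (0.92).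

The next thing to look for is the top of the path. In the calculation, the transition state comes at 50% of the stretch of the path in which the bonds change. The three-membered ring of C6, Ha and Hb is worth reading bond by bond at that place: at 50% of the stretch of the path in which the bonds change the electronic energy at B3LYP-D3(BJ)/def2-SVP in the gas phase is 21.0 kcal/mol above the complex of the two partners, with C6-Ha at 1.74 Å (bond order 0.25), C6-Hb at 1.35 Å (0.40), Ha-Hb at 0.88 Å (0.53). As for the two new bonds to carbon, at the transition state, C6-Hb is further along than C6-Ha. As for the hydrogen-hydrogen bond against its partner, at the transition state, Ha-Hb and C6-Hb are about equally far along. On the shape of the whole route, the path runs in one stage.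

Past the top, look again at the same three bonds, and above all at what remains between Ha and Hb. The calculation finds that at 75% of the stretch of the path in which the bonds change the electronic energy at B3LYP-D3(BJ)/def2-SVP in the gas phase is 7.2 kcal/mol above the complex of the two partners, with C6-Ha at 1.42 Å (bond order 0.63), C6-Hb at 1.16 Å (0.74), Ha-Hb at 1.11 Å (0.15).

What remains is your question about the height. For the path just followed, the calculation gives a barrier of 21.0 kcal/mol in electronic energy above the complex of the two partners at B3LYP-D3(BJ)/def2-SVP in the gas phase. On the same geometries, the second calculation gives a barrier of 22.6 kcal/mol in electronic energy above the complex of the two partners at ωB97M-V/def2-TZVP//B3LYP-D3(BJ)/def2-SVP in the gas phase.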